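`O=C(C(F)(F)F)[C:5]1=[CH:9][C@@H:3](c2ccccc2)[O:2][C:4](=O)[CH2:7]1`

Two bonds have to break in this step, C7-C4 and C3-O2, and you can read them straight off the reaction: `O=C(C(F)(F)F)[C:5]1=[CH:9][C@@H:3](c2ccccc2)[O:2][C:4](=O)[CH2:7]1>>O=[C:4]=[O:2].O=C(C(F)(F)F)[C:5](=[CH2:7])/[CH:9]=[CH:3]\c1ccccc1`. What has to be made? C7-C5 rises to a double bond, C9-C3 rises to a double bond, O2-C4 rises to a double bond, and C5-C9 drops to a single bond.

Where do these atoms sit? The ring as drawn has six atoms: C5, C9, C3, O2, C4 and C7. C3 bears the phenyl ring, C5 bears the carbonyl group with the trifluoromethyl group on it, C4 is the ring's carbonyl carbon, and C7 is a methylene joined to C4 and C5. C4 departs with O2 and its carbonyl oxygen as carbon dioxide, and C7, C5, C9 and C3 remain as the four carbons of the diene. As drawn, from left to right, this step is a retro-hetero-Diels-Alder loss of carbon dioxide from a 3,6-dihydro-2-pyranone to a diene.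

The saddle point and the minima on both sides were optimised at B3LYP-D3(BJ)/def2-SVP, and each other level you meet here is a single point on those geometries. How high is the barrier for this step? And how far does that number differ from one level to the next? You need the convention in hand: energies are given in electronic energy at B3LYP-D3(BJ)/def2-SVP in the gas phase, unless something else is named, and a barrier is counted from the reactant at its lowest located minimum.

Take the levels one at a time, and look at the shifts alone. What happens at the first single point? In electronic energy in the gas phase, the change from B3LYP-D3(BJ)/def2-SVP to B3LYP/def2-SVP//B3LYP-D3(BJ)/def2-SVP moves the barrier, counted from the reactant at its lowest located minimum, by 0.9 kcal/mol, which counts as about the same. What about a new basis set? In electronic energy in the gas phase, the change from B3LYP-D3(BJ)/def2-SVP to B3LYP-D3(BJ)/def2-TZVP//B3LYP-D3(BJ)/def2-SVP lowers the barrier, counted from the reactant at its lowest located minimum, by 3.0 kcal/mol. Now a third level for this same saddle point: in electronic energy in the gas phase, the change from B3LYP-D3(BJ)/def2-SVP to M06-2X/def2-TZVP//B3LYP-D3(BJ)/def2-SVP raises the barrier, counted from the reactant at its lowest located minimum, by 9.1 kcal/mol. And a fourth? In electronic energy in the gas phase, the change from B3LYP-D3(BJ)/def2-SVP to PBE0-D3(BJ)/def2-SVP//B3LYP-D3(BJ)/def2-SVP raises the barrier, counted from the reactant at its lowest located minimum, by 6.1 kcal/mol. One more, the fifth: in electronic energy in the gas phase, the change from B3LYP-D3(BJ)/def2-SVP to ωB97M-V/def2-TZVP//B3LYP-D3(BJ)/def2-SVP raises the barrier, counted from the reactant at its lowest located minimum, by 8.7 kcal/mol.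

With the shifts in hand, where do the barriers themselves stand? Keeping the structures of the saddle point and of the minima on both sides as B3LYP-D3(BJ)/def2-SVP gave them, the barrier in electronic energy above the reactant at its lowest located minimum in the gas phase is 41.8 kcal/mol at B3LYP-D3(BJ)/def2-SVP, 42.8 kcal/mol at B3LYP/def2-SVP, 38.8 kcal/mol at B3LYP-D3(BJ)/def2-TZVP, 50.9 kcal/mol at M06-2X/def2-TZVP, 47.9 kcal/mol at PBE0-D3(BJ)/def2-SVP and 50.5 kcal/mol at ωB97M-V/def2-TZVP.

Now the reaction energies. What separates `O=C1CC(C(=O)C(F)(F)F)=C[C@@H](c2ccccc2)O1` from carbon dioxide, `O=C=O`, and the diene, `C=C(/C=C\c1ccccc1)C(=O)C(F)(F)F`, each relaxed on its own? At the start stands a 5.6 kcal/mol reaction energy in electronic energy between the separate, relaxed molecules of the two sides at B3LYP-D3(BJ)/def2-SVP in the gas phase. The first single point has a 2.9 kcal/mol reaction energy in electronic energy between the separate, relaxed molecules of the two sides at B3LYP/def2-SVP//B3LYP-D3(BJ)/def2-SVP in the gas phase. With the new basis set you get a -0.8 kcal/mol reaction energy in electronic energy between the separate, relaxed molecules of the two sides at B3LYP-D3(BJ)/def2-TZVP//B3LYP-D3(BJ)/def2-SVP in the gas phase. The third level has a 4.3 kcal/mol reaction energy in electronic energy between the separate, relaxed molecules of the two sides at M06-2X/def2-TZVP//B3LYP-D3(BJ)/def2-SVP in the gas phase. The fourth has a 12.8 kcal/mol reaction energy in electronic energy between the separate, relaxed molecules of the two sides at PBE0-D3(BJ)/def2-SVP//B3LYP-D3(BJ)/def2-SVP in the gas phase. And the fifth closes the round with a 5.2 kcal/mol reaction energy in electronic energy between the separate, relaxed molecules of the two sides at ωB97M-V/def2-TZVP//B3LYP-D3(BJ)/def2-SVP in the gas phase.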